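A: On seeing the structures, the forecaster pictured two oxygen substituents trading places between neighbouring carbons. The reactant is `NO[C@@H](O)C(=O)O` and the product is `NOC(=O)C(O)O`.

B: Read me the bonds from the labelled drawing.

A: Here it is: `N[O:2][C@@H:1](O)[C:8](=O)[OH:4]>>N[O:2][C:8](=O)[CH:1](O)[OH:4]`. C1-O2 breaks and C8-O2 forms. C8-O4 breaks and C1-O4 forms. The reacting atoms C1, O2, C8 and O4 make a ring of four atoms at the transition state.

B: What did the forecaster make of that ring?

A: The forecaster reasoned that a double shift in a four-membered arrangement would cost a great deal of energy. It reasoned that charge would separate onto the two migrating oxygens. The forecaster thought two groups would ease the cost somewhat. The carbonyl on C8 was expected to let O2 add in the manner of a nucleophile. The hydroxyl on C1 was expected to support positive character at C1. The forecaster argued that the nitrogen on O2 would make forming C8-O2 dearer.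

B: And the look of the transition state?

A: The forecaster judged that the product should lie close in energy to the reactant. From this it expected a transition state that would be central. The two bonds at C1 were expected to have equal lengths, one stretched and one partly made.

B: Then the geometry. What does the four-membered ring look like?

A: The calculation gives lengths of 2.14 Å for C1-O4 and 1.49 Å for C8-O2 and 2.28 Å for C1-O2 and 1.52 Å for C8-O4 at the transition state.

B: So the two contacts at C1 differ from the two at C8?

A: On the aminooxy oxygen: C1-O2 at the transition state, 2.28 Å, is longer than C8-O2, 1.49 Å. On the hydroxyl oxygen, the calculation puts C8-O4 at 1.52 Å at the transition state.

B: Lengths are one thing. What of the bond orders?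

A: A word on definitions: charges are IAO charges and bond orders are Wiberg bond orders in the IAO basis, at B3LYP-D3(BJ)/def2-SVP on the data set's geometries. For the two forming bonds, the bond order of C1-O4 at the transition state, 0.25, is smaller than that of C8-O2, 0.78. For the two breaking bonds, the bond order of C1-O2 at the transition state, 0.11, is smaller than that of C8-O4, 0.70.

B: And as shares of each bond's change?

A: At C1, C1-O2 stands at 89% of its change in bond order at the transition state, and C1-O4 stands at 24% of its change in bond order. At C8, C8-O2 stands at 70% of its change in bond order, and C8-O4 stands at 38% of its change in bond order. Over the ring, the four forming and breaking bonds have made 55% of their change in bond order on average, and the calculation gives a synchronicity of 0.71 at the transition state.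

B: Where does the charge sit?

A: The calculation gives a charge of 0.24 e on C1 at the transition state and a charge of -0.55 e on O4.

B: Now the energies. Under which convention?

A: For the energies, what follows is electronic energy at B3LYP-D3/TZVP in the gas phase wherever nothing else is named, with each barrier counted from the reactant as the data set optimised it on its own. The saddle point and the energies, at B3LYP-D3/TZVP, come from the RGD1 data set, which assigned the saddle point to this reaction with a trained classifier and reports no path followed from it at a DFT level; ours, on the data set's geometries, are the bond orders and charges, at B3LYP-D3(BJ)/def2-SVP.

B: How high is the barrier?

A: The calculation gives a barrier of 67.6 kcal/mol in electronic energy at B3LYP-D3/TZVP in the gas phase (above the reactant as the data set optimised it on its own).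

B: And the two sides against each other?

A: The calculation gives a 0.2 kcal/mol reaction energy in electronic energy at B3LYP-D3/TZVP in the gas phase (between the molecules of the two sides, each as the data set optimised it on its own). For the way back it gives a reverse barrier in electronic energy at B3LYP-D3/TZVP in the gas phase (above the product as the data set optimised it on its own) that comes to 67.4 kcal/mol.

B: Go item by item, then. The barrier?

A: On the barrier: the blind forecast of 46.0 kcal/mol for the barrier in electronic energy at B3LYP-D3/TZVP in the gas phase (above the reactant as the data set optimised it on its own) came out 21.6 kcal/mol too low.

B: The position of the transition state?

A: On its position: the blind forecast that the transition state would be central holds: this is a central transition state.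

B: The two lengths at C1?

A: On the forming bond: the blind forecast of 1.95 Å for C1-O4 at the transition state came out 0.19 Å too short. On the breaking bond: the forecast of 1.95 Å for C1-O2 came out 0.33 Å too short.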